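The forecaster saw only the structures, the bonds that change, the level, the medium and what was asked; it saw no number of the calculation. The step as drawn is `COc1ccc([C:1](=[CH2:5])[CH2:2][Se@@:9](C)=[O:6])cc1>>COc1ccc([C:1]([CH2:5][O:6][Se:9]C)=[CH2:2])cc1`.

As drawn, from left to right, this step is a [2,3]-sigmatropic rearrangement of an allylic sulfoxide or selenoxide (the Mislow-Evans type).

On the left, C1 carries the aryl ring, whose methoxy group stands para to C1. C1 is joined to the terminal methylene carbon C5 by a double bond and to the methylene carbon C2 by a single bond. C2 is bonded to Se9, which also carries a methyl group and the oxygen O6. On the right, O6 sits between C5 and Se9, and the methyl group is still on Se9. C5-O6 forms and C2-Se9 breaks. Se9-O6 drops to a single bond, C1-C2 rises to a double bond and C5-C1 drops to a single bond. Counting from C2 through Se9, O6 and C5 to C1 gives a ring of five atoms at the transition state. The aryl ring and its methoxy group stand outside that ring.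

The forecaster reasoned that the selenium-carbon bond would be long and weak. It reasoned that the selenium-oxygen bond would be strongly polarised, with a nucleophilic oxygen. It argued that the new carbon-oxygen single bond would be strong and stable. The forecaster concluded that the driving force should be large and that the step should be clearly exothermic. The forecaster thought that the methoxy group on the ring would help to stabilise partial positive character at C1 (probably a mistake, since an allyl unit carries such charge mainly at its ends and C1 is the middle carbon). A low barrier was therefore expected. The forecaster judged that such a strongly downhill step should pass through an early transition state. The saddle point was expected to look like the reactant more than the product. C2-Se9 was expected to be moderately stretched from its normal length. C5-O6 was expected to be still long, distant from its final single-bond length. The forecaster pictured the double bond as having begun to slide toward C2.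

The calculation takes up these questions one at a time, and energy comes first. For all that comes now, unless something else is named, barriers are counted from the minimum at the reactant end of the path and given in electronic energy, in the gas phase, at ωB97M-V/def2-TZVP//B3LYP-D3(BJ)/def2-SVP. The calculation assigns the step a -14.9 kcal/mol reaction energy in electronic energy between the minima at the two ends of the path at ωB97M-V/def2-TZVP//B3LYP-D3(BJ)/def2-SVP in the gas phase.

How high is the climb to the saddle point? Here, level after level on the same structures (the saddle point and the minima on both sides, from B3LYP-D3(BJ)/def2-SVP), the barrier in electronic energy above the minimum at the reactant end of the path in the gas phase reads 9.3 kcal/mol at B3LYP-D3(BJ)/def2-SVP, 12.0 kcal/mol at B3LYP-D3(BJ)/def2-TZVP, 11.9 kcal/mol at PBE0-D3(BJ)/def2-SVP, 18.4 kcal/mol at ωB97X-D/def2-TZVP and 17.1 kcal/mol at ωB97M-V/def2-TZVP. The blind forecast of 13.0 kcal/mol for the barrier in electronic energy above the minimum at the reactant end of the path at ωB97M-V/def2-TZVP//B3LYP-D3(BJ)/def2-SVP in the gas phase turned out 4.1 kcal/mol too low.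

What does the saddle point look like? It has a single imaginary frequency of 277i cm-1, and the path has a single stage. The bond to the methylene carbon shows C2-Se9 measuring 2.02 Å at the reactant end of the path and C2-Se9 measuring 2.48 Å at the transition state. The forecast of 2.35 Å for C2-Se9 turned out 0.13 Å too short, which counts as a hit.

The new bond to oxygen shows C5-O6 measuring 1.42 Å at the product end of the path and C5-O6 measuring 2.12 Å at the transition state. For this second distance, the forecast of 2.15 Å for C5-O6 turned out 0.03 Å too long, which counts as a hit.

How much of the bonding has moved at this point? The charges are IAO charges and the bond orders are of Wiberg's kind, in the IAO basis, at B3LYP-D3(BJ)/def2-SVP. The saddle point carries a bond order of 0.33 for C5-O6 at the transition state and a bond order of 0.43 for C2-Se9. Around the rest of the ring stand a bond order of 1.36 for C1-C2, a bond order of 1.47 for C5-C1 and a bond order of 1.18 for Se9-O6.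

The atoms of the ring can be followed by their charges, each taken at both points. Selenium shows a charge of 1.09 e on Se9 at the reactant end of the path and a charge of 0.76 e on Se9 at the transition state. Oxygen shows a charge of -0.86 e on O6 at the reactant end of the path and a charge of -0.72 e on O6 at the transition state. The terminal carbon that receives the oxygen shows a charge of -0.28 e on C5 at the reactant end of the path and a charge of -0.17 e on C5 at the transition state. The carbon that gives up selenium shows a charge of -0.40 e on C2 at the reactant end of the path and a charge of -0.30 e on C2 at the transition state.

The two bonds drawn as forming and breaking can now be put on a common scale. C5-O6 has made 32% of its change in bond order, and C2-Se9 has made 47% of its change in bond order. The two forming and breaking bonds have made 40% of their change in bond order on average, with a synchronicity of 0.81 at the transition state. The motion across the barrier gives a second scale. C5-O6 makes up 73% of the stretching of the two forming and breaking bonds in the imaginary mode, and C2-Se9 makes up 27% of the stretching of the two forming and breaking bonds in the imaginary mode.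

As for the place of the saddle point along the path, the blind forecast that the transition state would be early holds: the saddle point is early.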